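How does a formyl carbon let go of its neighbour and hand that neighbour to its own oxygen, all in one move? I start from `CN[C:1](=O)[CH:5]=[O:9]`. C1 is the amide carbonyl carbon. It carries the methylamino group, its own oxygen and C5. C5 is the aldehyde carbon, double-bonded to O9. The product is `CN[C:1](=O)[O+:9]=[CH-:5]`. So I read off the changes. C1-C5 breaks. C1-O9 forms. C1 migrates from carbon to oxygen across the aldehyde group. O9 ends with a formal positive charge, C5 with a formal negative one.

Three atoms take part: C1, C5 and O9. They must close a ring of three atoms at the saddle point. How tight is that triangle? All structural numbers here come from B3LYP-D3(BJ)/def2-SVP in the gas phase. The calculation gives C1-O9 at 1.63 Å and C1-C5 at 1.80 Å at the transition state. For reference, I note C1-C5 measuring 1.53 Å at the reactant end of the path and C1-O9 measuring 1.49 Å at the product end of the path.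

How do the two bonds to C1 share it at that point? At this level, the Wiberg bond order (IAO basis) of C1-O9 at the transition state, 0.51, and that of C1-C5, 0.47, are about the same. And the aldehyde bond itself? It shows a Wiberg bond order (IAO basis) of 1.67 for C5-O9 at the transition state.

Is there a pause along the way? The answer: the path runs in one stage. Where does the saddle point lie between the two ends? By the bond orders I get a mean progress of 56% over the two forming and breaking bonds (by Wiberg bond order) at the transition state, and this is a central transition state.

Does the formal charge on C5 already show? The calculation finds C5 carrying an IAO charge of 0.22 e at the reactant end of the path, then C5 carrying an IAO charge of -0.02 e at the transition state. For the migrating carbon I read C1 carrying an IAO charge of 0.36 e at the reactant end of the path and C1 carrying an IAO charge of 0.55 e at the transition state.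

Now the cost. What does this level give for the climb, and where does the step end? The answer is a barrier of 84.4 kcal/mol in electronic energy above the minimum at the reactant end of the path, with a reaction energy of 56.8 kcal/mol in electronic energy.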